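Start with the frontier orbitals of the two molecules on your page, where partner A is `C[C:4](C)=[O+:7][O-:8]`, which bears C4, O7 and O8, and partner B is `CCOC(=O)C1([SH:6])CC1`, which bears H6 and S6. Partner A brings the HOMO of partner A at -6.0 eV at B3LYP-D3(BJ)/def2-SVP and the LUMO of partner A at -1.6 eV at B3LYP-D3(BJ)/def2-SVP. Partner B brings the HOMO of partner B at -6.4 eV at B3LYP-D3(BJ)/def2-SVP and the LUMO of partner B at 0.0 eV at B3LYP-D3(BJ)/def2-SVP. Which filled orbital sits closer to the empty orbital of the other molecule? The gap from the HOMO of partner A to the LUMO of partner B at B3LYP-D3(BJ)/def2-SVP, 6.1 eV, is larger than the gap from the HOMO of partner B to the LUMO of partner A at B3LYP-D3(BJ)/def2-SVP, 4.8 eV.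

Now the reaction as drawn: `C[C:4](C)=[O+:7][O-:8].CCOC(=O)C1([SH:6])CC1>>CCOC(=O)C1([S:6][C:4](C)(C)[O:7][OH:8])CC1`. The step drawn here, read from left to right, is an addition of the S-H bond of a single thiol molecule across a carbonyl oxide, computed in the gas phase.

What has to happen to the bonds? You can read that straight off the drawing. C4-S6 forms, O8-H6 forms and S6-H6 breaks, and H6 passes from S6 to O8. C4-O7 drops to a single bond. What sits around these atoms? C4 bears two methyl groups, and O8 is bonded to O7. Partner B holds a three-membered carbon ring. One carbon of that ring bears the ethyl ester group and S6.

That leaves you with some open questions. How long are these bonds at the transition state? How far has each one come? Does the path pass through an intermediate? And how high is the barrier?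

Take the geometry to begin with: the optimised structure has 2.75 Å for C4-S6 and 1.44 Å for O8-H6 and 1.50 Å for S6-H6 at the transition state. To judge progress, note that bond orders are Wiberg bond orders in the IAO basis and charges are IAO charges, at B3LYP-D3(BJ)/def2-SVP. The saddle point carries a C4-S6 bond order of 0.21 at the transition state, an O8-H6 bond order of 0.28 and an S6-H6 bond order of 0.68. So where on the path are you? The three forming and breaking bonds have made 23% of their change in bond order on average, and the saddle point is early. How many stages are there? Here the path runs in one stage.

What about the hydrogen in transit? Along the path O8-H6 and S6-H6 change together, and at the transition state, O8-H6 and S6-H6 are about equally far along. What moves as the molecules cross the saddle point? The calculation finds a single imaginary frequency of 499i cm-1, and O8-H6 makes up 66% of the stretching of the three forming and breaking bonds in the imaginary mode. Beside that, S6-H6 makes up 30% of the stretching of the three forming and breaking bonds in the imaginary mode.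

Which partner gives electrons? Partner A has given up 0.05 e of charge at the transition state, and partner B has taken up 0.05 e of charge at the transition state.

Now the energies: unless something else is named, barriers are counted from the separated molecules and given in electronic energy, in the gas phase, at M06-2X/def2-TZVP//B3LYP-D3(BJ)/def2-SVP. The step has a barrier that comes to -4.4 kcal/mol in electronic energy above the separated molecules at M06-2X/def2-TZVP//B3LYP-D3(BJ)/def2-SVP in the gas phase. The second figure to note is a barrier that comes to 7.3 kcal/mol in electronic energy above the complex of the two partners at M06-2X/def2-TZVP//B3LYP-D3(BJ)/def2-SVP in the gas phase. The minus sign means that the saddle point lies below the separated molecules, which first bind to a complex 11.7 kcal/mol below them. And where does the step end? It ends with a reaction energy that comes to -45.1 kcal/mol in electronic energy between the separate, relaxed molecules of the two sides at M06-2X/def2-TZVP//B3LYP-D3(BJ)/def2-SVP in the gas phase.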